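Notes to self on the ring closure of `N[c:1]1[cH:3][cH:5]o[c:4]1N` to `N[C:1]1=[CH:3][CH:5]2O[C:4]12N`. Start with what the drawing shows. The reactant is a five-membered ring with one oxygen. C4 and C5 are the two carbons bonded to that oxygen. C4 carries an amino group, C5 carries a hydrogen. C1 sits next to C4 and carries the second amino group; C3 is the remaining ring carbon, with a hydrogen, between C1 and C5. With labels the whole step is `N[c:4]1o[cH:5][cH:3][c:1]1N>>N[C:4]12O[CH:5]1[CH:3]=[C:1]2N`.

As for the bonds, C4-C5 forms, across the ring oxygen, so a three-membered ring of C4, C5 and the oxygen appears, joined along the new bond to a four-membered carbon ring. In the drawing C4-C1 drops to a single bond, C1-C3 rises to a double bond, and C5-C3 drops to a single bond. The amino group on C4 ends on a carbon with four single bonds, bonded to oxygen and nitrogen alike; the one on C1 stays on a double-bonded carbon.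

What would one expect from the structures alone? The forecaster reasoned that the flat ring gives up its special stabilization and that two small rings have to be built in exchange. It thought that the two amino groups would neither help nor hinder much. The forecaster judged the product to lie high above the reactant, so the transition state should look like the product, that is, late. The forecaster pictured no intermediate and no second event, so a single stage through one saddle point was expected. On this reasoning it guessed a barrier for the closure.

Conventions before any number: energies are given in electronic energy at B3LYP-D3(BJ)/def2-SVP in the gas phase, unless something else is named, and a barrier is counted from the minimum at the reactant end of the path. Also, bond orders are Wiberg bond orders in the IAO basis and charges are IAO charges.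

Now along the path, watching the distance between C4 and C5. At the first point worth noting, 27% into the stretch of the path in which the bonds change, the electronic energy at B3LYP-D3(BJ)/def2-SVP in the gas phase stands at 89.7 kcal/mol above the minimum at the reactant end of the path; C4-C5 is 1.97 Å long (bond order 0.38). Where is the saddle point? The calculation says that the transition state comes at 30% of the stretch of the path in which the bonds change. On its position: the blind forecast that the transition state would be late does not hold: judged by how far the bond changes have come, the transition state is early.

How high is the top? The calculation gives a barrier of 89.8 kcal/mol in electronic energy above the minimum at the reactant end of the path at B3LYP-D3(BJ)/def2-SVP in the gas phase. The second level, on the same geometry, gives a barrier of 88.7 kcal/mol in electronic energy above the minimum at the reactant end of the path at ωB97M-V/def2-TZVP//B3LYP-D3(BJ)/def2-SVP in the gas phase. On the height: the blind forecast of 56.0 kcal/mol for the barrier in electronic energy above the minimum at the reactant end of the path at B3LYP-D3(BJ)/def2-SVP in the gas phase came out 33.8 kcal/mol too low.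

Next to look at is the same carbon-carbon contact close to the product end, and the energy that goes with it. There, 95% into the stretch of the path in which the bonds change, the electronic energy at B3LYP-D3(BJ)/def2-SVP in the gas phase stands at 67.8 kcal/mol above the minimum at the reactant end of the path; C4-C5 is 1.54 Å long (bond order 0.87).

Last question: does anything interrupt the path between these points? On the shape of the path: the blind forecast that the path would run in one stage holds: the path runs in one stage.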